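`C[C:8](=[O:4])/[CH:3]=[C:5](/c1ccc(C#N)cc1)[CH3:2]`

On C5 of the step drawn as `C[C:8](=[O:4])/[CH:3]=[C:5](/c1ccc(C#N)cc1)[CH3:2]>>C/[C:8]([OH:4])=[CH:3]/[C:5](c1ccc(C#N)cc1)=[CH2:2]` sits a phenyl ring with a cyano group para to C5, and on C8 sits a methyl group. The step drawn here, read from left to right, is a [1,5] sigmatropic shift of hydrogen from a methyl group, cis to the carbonyl group, to the oxygen of an enone or enal, giving a dienol.

The reactant, `C[C:8](=[O:4])/[CH:3]=[C:5](\[CH3:2])c1ccc(C#N)cc1`, is an enone with a reacting chain of five heavy atoms, C2, C5, C3, C8 and O4. C2 is a methyl carbon with three hydrogens, one of which is H2. O4 is the carbonyl oxygen, double-bonded to C8 at the other end of the chain. C3 bears a single hydrogen, and its double bond in the reactant runs to C5. The product, `[CH2:2]=[C:5](/[CH:3]=[C:8](/C)[OH:4])c1ccc(C#N)cc1`, is a dienol with a hydroxyl group on C8, whose oxygen is O4, and a methylene end at C2, which keeps two hydrogens.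

The H2-C2 bond breaks. The new H2-O4 bond forms, and it is the one bond to appear between atoms that were unconnected in the reactant. Along the chain, each drawn carbon-carbon or carbon-oxygen link is exchanged for its opposite. C2-C5 rises to a double bond, and C3-C8 rises to a double bond. C5-C3 drops to a single bond, and C8-O4 drops to a single bond.

The two reaction energies told here are taken between the reactant and the product, each at its lowest located minimum, as the product side's energy less the reactant side's; energies, geometries and harmonic frequencies alike come from B3LYP-D3(BJ)/def2-SVP, gas phase; in this class one molecule becomes another. The electronic reaction energy of this step, 9.8 kcal/mol, becomes 10.3 kcal/mol with zero-point energy: the correction amounts to +0.5 kcal/mol. Zero-point energy is what vibrations hold even at absolute zero; as many molecules leave as entered, and what changes is how stiff the vibrations are. Taking every class together, over 14,077 computed steps in which one molecule becomes another, none larger than 26 non-hydrogen atoms, 0.0 kcal/mol is the median correction, and from -0.9 kcal/mol to +1.8 kcal/mol lie four in five; for a step whose class is not counted, that gives: the electronic reaction energy as it stands, margin 1.8 kcal/mol. +0.8 kcal/mol is the median correction of 153 counted steps of this one class; four in five of them lie from +0.5 kcal/mol to +1.0 kcal/mol; the step told here stands at the lower end of that range. On a further step of the class the estimate of the reaction energy with zero-point energy is its electronic reaction energy plus 0.8 kcal/mol, give or take 0.3 kcal/mol, that range's farthest reach from its median; neither margin says how accurate a reaction energy is at this level: each measures the spread of the correction. Worked on this step, the rule by the count of molecules keeps 9.8 kcal/mol; computed: 10.3 kcal/mol; 0.5 kcal/mol apart, inside the count's margin of 1.8 kcal/mol. The class's rule, worked likewise: 9.8 kcal/mol plus 0.8 kcal/mol gives 10.6 kcal/mol, 0.3 kcal/mol from the computed 10.3 kcal/mol, inside the class's margin of 0.3 kcal/mol; of the two the class's rule lands nearer.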